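Which bonds have to be made and which broken, by their labels, in `O(c1c(=O)[nH]c(n([c:7]1)[C@@H]1O[C@H](CO)[C@@H](F)C1)=O)C[CH:9]=[CH2:5]>>[CH:9]1COc2c(=O)[nH]c(n([c:7]2[CH2:5]1)[C@@H]1O[C@H](CO)[C@H](C1)F)=O`? C5-C7 is the one new bond, and no bond is drawn as breaking. The double bond C5-C9 becomes a single bond.

The drawing shows a closure of a six-membered ring by an aryl radical onto an allyl group.

Which groups sit on the reacting atoms? C7 is a ring carbon drawn as a radical, and it bears no hydrogen. One neighbour of C7 is the ring nitrogen that carries the fluorine-bearing ring. The other is the ring carbon that holds the ether oxygen. C5 is the terminal methylene carbon of the allyl group. C9 is the inner alkene carbon, joined through a methylene group to that same oxygen. In the product, C9 is the radical carbon.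

How far apart are C5 and C7 at the transition state, and what has become of the alkene bond there? The new bond appears with C5-C7 measuring 2.27 Å in the transition structure, and the product has C5-C7 at 1.51 Å at the path's product end. For the alkene bond, the optimised structures give C5-C9 at 1.32 Å at the reactant end of the path, then C5-C9 at 1.35 Å at the saddle, and then C5-C9 at 1.49 Å at the path's end.

How high is the climb to this saddle point, and where does the step finish? On the energies, the scale is gas-phase free energy (low modes treated after Grimme, at 298 K and 1 atm), from the minimum on the reactant side. The geometries and energies were computed with OrbMol v2 (a neural network potential). The climb comes out as a barrier of 9.2 kcal/mol. For the step as a whole, the computation yields a -29.7 kcal/mol reaction energy between the path's two minima. A single initial conformer lies behind the barrier. The potential was trained to match ωB97M-V/def2-TZVPD.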